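What could the forecaster see, and what not? It had the structures, the bonds that change and the level, and it had no number from the calculation. The step is `F[C@@H:4]([CH2:6][CH:2]=[CH2:8])[C:7](F)=[CH2:1]>>F/[CH:4]=[C:7](\F)[CH2:1][CH2:8][CH:2]=[CH2:6]`. The step drawn here, read from left to right, is a Cope rearrangement. On the left, C4 carries a fluorine and is bonded to C6 and to C7. C7 carries the second fluorine and a double bond to C1, and C6 is joined to C2, which holds the double bond to C8. From the drawing, C8-C1 forms and C6-C4 breaks. C2-C6 rises to a double bond, C4-C7 rises to a double bond, C8-C2 drops to a single bond and C7-C1 drops to a single bond. The path under study runs through a boat: at the transition state the six atoms of the ring lie roughly as in the boat form of cyclohexane.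

What should that shape cost? The boat was thought to bring C2 and C7 into repulsive contact. The forecaster reasoned that this penalty would come on top of a normal barrier. The forecaster expected the fluorine on C4 to lower that barrier a little. The same fluorine was thought to weaken the breaking bond, so the forecaster expected C6-C4 to be somewhat longer than C8-C1 at the transition state. The transition state should be central, shifted toward neither side. The forecaster concluded with one figure for the barrier and one length for each of the two bonds.

What does the new bond look like along the path? The calculation has C8-C1 measuring 1.55 Å at the product end of the path and C8-C1 measuring 2.14 Å at the transition state. The forecast of 2.05 Å for C8-C1 is 0.09 Å shorter than the calculated value and counts as a hit. The bond that breaks needs the same two readings. It starts with C6-C4 measuring 1.53 Å at the reactant end of the path, and the optimised structure has C6-C4 measuring 2.15 Å at the transition state. The forecast of 2.15 Å for C6-C4 is exactly the calculated value and counts as a hit. How do the two stand beside each other? C8-C1 at the transition state, 2.14 Å, and C6-C4, 2.15 Å, are about the same.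

A distance is one measure, so what of the bonding itself? Bond orders are Wiberg bond orders in the IAO basis and charges are IAO charges, at B3LYP-D3(BJ)/def2-SVP. The two bonds in question carry a C8-C1 bond order of 0.44 at the transition state and a C6-C4 bond order of 0.41. The other four bonds of the ring also need checking. Two of them stand at a C2-C6 bond order of 1.47 and a C4-C7 bond order of 1.36. The remaining two come to a C8-C2 bond order of 1.45 and a C7-C1 bond order of 1.42. How far has each main bond come? C8-C1 has made 45% of its change in bond order, and C6-C4 has made 58% of its change in bond order. On average the two forming and breaking bonds stand at 52% of their change in bond order, with a synchronicity of 0.87 at the transition state. The blind forecast that the transition state would be central holds: this is a central transition state. Does anything divide the path? The path runs in one stage.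

What remains is the cost. Energies are given in free energy (harmonic, 1 M) at M06-2X/def2-TZVP//B3LYP-D3(BJ)/def2-SVP in the gas phase and a barrier is counted from the reactant at its lowest located minimum, unless something else is named. The balance of the step comes to a 4.9 kcal/mol reaction energy between the reactant and the product, each at its lowest located minimum, in free energy (harmonic, 1 M) at M06-2X/def2-TZVP//B3LYP-D3(BJ)/def2-SVP in the gas phase. For the climb itself, the calculation gives a barrier that comes to 47.6 kcal/mol above the reactant at its lowest located minimum, in free energy (harmonic, 1 M) at M06-2X/def2-TZVP//B3LYP-D3(BJ)/def2-SVP in the gas phase. The blind forecast of 40.0 kcal/mol for the barrier in free energy (harmonic, 1 M) above the reactant at its lowest located minimum at M06-2X/def2-TZVP//B3LYP-D3(BJ)/def2-SVP in the gas phase lies 7.6 kcal/mol under the calculated value.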